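What sits on the reacting atoms of `FC(F)(F)[C:2]1=[C:9](C(F)(F)F)[C@:3]2(c3ccncc3)O[C@H:4]1[CH:1]=[CH:7]2>>FC(F)(F)[c:2]1[c:9](C(F)(F)F)[c:3](-c2ccncc2)o[cH:4]1.[CH:7]#[CH:1]`? Take nothing on trust and read the drawing. C3 carries the pyridyl ring and the bridging oxygen. C4 carries a hydrogen and that same oxygen. C9 stands next to C3 and C2 stands next to C4, and each of these two carbons bears a trifluoromethyl group. C7 is joined to C3, C1 is joined to C4, and C1-C7 is drawn as a double bond between two carbons that carry a hydrogen each. Two bonds break, C3-C7 and C4-C1, and that releases C1 and C7 as acetylene. The step drawn here, read from left to right, is a retro-Diels-Alder loss of an alkyne from a 7-oxanorbornadiene to a furan.

What should one expect from these structures alone? The forecaster reasoned that nothing new would form between the fragments, and it concluded that the path should run in one stage with no intermediate. It thought the pyridyl ring on C3 could delocalize radical or cationic character, and it expected C3-C7 to stretch before C4-C1. The forecaster expected the step to release energy on the way to a furan and a small alkyne, and it concluded that the transition state should be early. It argued that the furan ring would help the barrier, and it expected the departing acetylene to cost something all the same.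

Now the numbers, and none of them unlabelled: unless something else is named, an energy here is an electronic energy at B3LYP-D3(BJ)/def2-SVP in the gas phase, and a barrier is counted from the minimum at the reactant end of the path. The bond orders are of Wiberg's kind, in the IAO basis.

What do C3-C7 and C4-C1 measure on the climb? 27% into the stretch of the path in which the bonds change, the electronic energy at B3LYP-D3(BJ)/def2-SVP in the gas phase stands at 23.9 kcal/mol above the minimum at the reactant end of the path; C3-C7 is 1.97 Å long (bond order 0.66), C4-C1 is 1.81 Å long (0.76).

Where does the transition state lie? The transition state comes at 52% of the stretch of the path in which the bonds change. The blind forecast that the transition state would be early does not hold: judged by how far the bond changes have come at the transition state, 59% on average (under 40% early, over 60% late), the transition state is central; the per cent of the stretch says where it lies on the way, which is another measure.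

How high is the barrier? The calculation gives a barrier in electronic energy above the minimum at the reactant end of the path at ωB97M-V/def2-TZVP//B3LYP-D3(BJ)/def2-SVP in the gas phase that comes to 39.7 kcal/mol. Beside that stands a barrier in electronic energy above the minimum at the reactant end of the path at B3LYP-D3(BJ)/def2-SVP in the gas phase that comes to 34.0 kcal/mol. The blind forecast of 31.0 kcal/mol for the barrier in electronic energy above the minimum at the reactant end of the path at B3LYP-D3(BJ)/def2-SVP in the gas phase was 3.0 kcal/mol too low.

Do C3-C7 and C4-C1 move at one time or in turn? C3-C7 reaches half of its change at 43% of the stretch of the path in which the bonds change, and C4-C1 reaches half of its change at 48% of that stretch. As to the sequence, the blind forecast that C3-C7 would change before C4-C1 along the path has the numbers leaning in its favour: they put C3-C7 ahead, though not by enough on every measure for a firm call.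

And the shape of the path? The forecast that the path would run in one stage holds: the path runs in one stage.

What remains of C3-C7 and C4-C1 on the far side of the barrier? 95% into the stretch of the path in which the bonds change, the electronic energy at B3LYP-D3(BJ)/def2-SVP in the gas phase stands at 18.5 kcal/mol above the minimum at the reactant end of the path; C3-C7 is 2.58 Å long (bond order 0.05), C4-C1 is 2.53 Å long (0.06). The point at 95% of that stretch is not the path's end: its energy stands 11.7 kcal/mol above the minimum at the product end of the path. The calculation finds a reaction energy of 6.8 kcal/mol in electronic energy between the minima at the two ends of the path at B3LYP-D3(BJ)/def2-SVP in the gas phase. The forecast that the step would release energy does not hold at this level.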